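In `FC(F)(F)[C:6](=[NH:4])[O:5][CH2:7]/[CH:8]=[CH:2]\c1ccc(Br)cc1>>FC(F)(F)[C:6]([NH:4][C@@H:2](c1ccc(Br)cc1)[CH:8]=[CH2:7])=[O:5]`, a trifluoromethyl group sits on C6, the carbon that carries both N4 and O5. A para-bromophenyl ring sits on C2, at the far end of the cis alkene, and C7, the carbon on O5, is a plain methylene group.

The step drawn here, read from left to right, is a [3,3]-sigmatropic rearrangement of an allylic imidate to an amide (the Overman type).

As drawn, N4-C2 forms and O5-C7 breaks. C6-O5 rises to a double bond, and C7-C8 rises to a double bond. N4-C6 drops to a single bond, and C8-C2 drops to a single bond.

The forecaster reasoned that the trifluoromethyl group would make N4 a weaker nucleophile and also weaken the imidate carbon-oxygen link, and that these effects would largely cancel. It reasoned that the cis alkene would push the aryl ring into a pseudo-axial position at some cost. The forecaster thought that the same ring would partly offset this by supporting positive character at C2. It concluded that the aryl ring should leave the barrier slightly raised. The change from imidate to amide was expected to be strongly favourable, with a carbonyl stronger than the imine and a stabilised amide. The product should pay for this by losing the conjugation of alkene and aryl ring and by ending in a terminal alkene. The forecaster concluded that the step should run clearly downhill, but less so than for a simple alkyl case.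

Now to the height of the climb. For the numbers here, unless something else is named, an energy here is an electronic energy at ωB97M-V/def2-TZVP on geometries from B3LYP-D3(BJ)/def2-SVP in the gas phase, and a barrier is counted from the reactant at its lowest located minimum. The path computed for this step runs through the chair saddle point. The calculation gives a barrier in electronic energy above the reactant at its lowest located minimum at ωB97M-V/def2-TZVP//B3LYP-D3(BJ)/def2-SVP in the gas phase that comes to 38.7 kcal/mol. The blind forecast of 31.0 kcal/mol for the barrier in electronic energy above the reactant at its lowest located minimum at ωB97M-V/def2-TZVP//B3LYP-D3(BJ)/def2-SVP in the gas phase came out 7.7 kcal/mol too low.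

The reactant end of the path is a starting point of its own, with a barrier in electronic energy above the minimum at the reactant end of the path at ωB97M-V/def2-TZVP//B3LYP-D3(BJ)/def2-SVP in the gas phase that comes to 29.5 kcal/mol.

Next comes the choice of method. With the saddle point and the minima on both sides kept as optimised at B3LYP-D3(BJ)/def2-SVP, the barrier in electronic energy above the reactant at its lowest located minimum in the gas phase comes to 33.5 kcal/mol at B3LYP-D3(BJ)/def2-SVP, 31.8 kcal/mol at B3LYP-D3(BJ)/def2-TZVP, 41.2 kcal/mol at M06-2X/def2-TZVP and 38.7 kcal/mol at ωB97M-V/def2-TZVP. Taking the first change on its own, going from B3LYP-D3(BJ)/def2-SVP to B3LYP-D3(BJ)/def2-TZVP//B3LYP-D3(BJ)/def2-SVP, in electronic energy in the gas phase, lowers the barrier, counted from the reactant at its lowest located minimum, by 1.7 kcal/mol. Changing the method as well, going from B3LYP-D3(BJ)/def2-SVP to M06-2X/def2-TZVP//B3LYP-D3(BJ)/def2-SVP, in electronic energy in the gas phase, raises the barrier, counted from the reactant at its lowest located minimum, by 7.7 kcal/mol.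

Solvent comes in last. For acetonitrile, going from the gas phase to a conductor-like polarizable continuum model of acetonitrile at B3LYP-D3(BJ)/def2-SVP, in electronic energy, lowers the barrier, counted from the reactant at its lowest located minimum, by 3.3 kcal/mol. Alongside that, going from the gas phase to the SMD (solvation model based on density) continuum model of acetonitrile at B3LYP-D3(BJ)/def2-SVP, in electronic energy, lowers the barrier, counted from the reactant at its lowest located minimum, by 3.6 kcal/mol. Toluene comes next, and here going from the gas phase to a conductor-like polarizable continuum model of toluene at B3LYP-D3(BJ)/def2-SVP, in electronic energy, lowers the barrier, counted from the reactant at its lowest located minimum, by 1.8 kcal/mol. Beside that, going from the gas phase to the SMD (solvation model based on density) continuum model of toluene at B3LYP-D3(BJ)/def2-SVP, in electronic energy, lowers the barrier, counted from the reactant at its lowest located minimum, by 1.6 kcal/mol.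

That leaves the place where the step ends up. The step has a reaction energy of -15.3 kcal/mol in electronic energy between the separate, relaxed molecules of the two sides at ωB97M-V/def2-TZVP//B3LYP-D3(BJ)/def2-SVP in the gas phase. The blind forecast of -14.0 kcal/mol for the reaction energy in electronic energy between the separate, relaxed molecules of the two sides at ωB97M-V/def2-TZVP//B3LYP-D3(BJ)/def2-SVP in the gas phase came out 1.3 kcal/mol too high, which counts as a hit. The path has a reaction energy of -24.5 kcal/mol in electronic energy between the minima at the two ends of the path at ωB97M-V/def2-TZVP//B3LYP-D3(BJ)/def2-SVP in the gas phase. The same path has a reaction energy of -25.6 kcal/mol in electronic energy between the minima at the two ends of the path at B3LYP-D3(BJ)/def2-SVP in the gas phase.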